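`C[C:10]([CH3:4])=[CH:5][CH-:6][N+:9]#[C:8]c1ccc(Cl)cc1`

How does H4 get from C4 across to C8 in this ylide, and how high is the climb?

Let us take it slowly and start from the bonds: H4-C8 has to form and H4-C4 has to break, in the reaction as drawn here, `C[C:10]([CH3:4])=[CH:5][CH-:6][N+:9]#[C:8]c1ccc(Cl)cc1>>C[C:10](=[CH2:4])/[CH:5]=[CH:6]\[N:9]=[CH:8]\c1ccc(Cl)cc1`. As drawn, from left to right, this step is a [1,6] shift of hydrogen from a methyl group, cis to the dipole on the far carbon of the vinyl group, to the nitrile carbon of a C-vinyl nitrile ylide, giving a 2-azatriene.

Now read the left side atom by atom. C4 is a methyl carbon, and it carries H4. C4 is bonded to C10, which also bears a second methyl group and is double-bonded to C5. C5 is joined to C6, the carbon with the formal negative charge. C6 is joined to N9, which has the formal positive charge, and N9 is triply bonded to C8. C8 carries a benzene ring with a chlorine para to the point of attachment.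

On the right side, the former H4 stands on C8 and both formal charges are gone. The double bonds of the chain have moved as well: C4-C10 rises to a double bond, C5-C6 rises to a double bond, and C10-C5 drops to a single bond. C4 is then a methylene end, and C8 bears the former H4 and the ring and is double-bonded to N9. The chain from C4 through C10, C5, C6 and N9 to C8 holds six atoms, so H4 has to cross from one end of it to the other.

As we walk H4 along the path, here the level is B3LYP-D3(BJ)/def2-SVP in the gas phase, energies are told in electronic energy and a barrier is measured from the minimum at the reactant end of the path, save where something else is named; the bond orders are of Wiberg's kind, in the IAO basis.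

Take H4 with its two carbons, C4 and C8: how far is it from each near the start of the stretch, and at what energy? 4% of the way along the stretch of the path in which the bonds change, the electronic energy at B3LYP-D3(BJ)/def2-SVP in the gas phase lies 4.5 kcal/mol above the minimum at the reactant end of the path; H4-C8 measures 2.09 Å (bond order 0.05), H4-C4 measures 1.11 Å (0.89).

Now the same atoms again: how far is H4 from C4 and from C8 at the next point we stop at, and at what energy? 49% of the way along that stretch, the energy lies at 8.7 kcal/mol; H4-C8 measures 1.67 Å (bond order 0.18), H4-C4 measures 1.16 Å (0.76).

Note that the point at 49% of that stretch is not the path's end: its energy stands 27.2 kcal/mol above the minimum at the product end of the path. For the step as drawn, the calculation gives a reaction energy of -18.5 kcal/mol in electronic energy between the minima at the two ends of the path at B3LYP-D3(BJ)/def2-SVP in the gas phase.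

The path runs in one stage. Where, then, does the transition state lie? The transition state is reached at 62% of the stretch of the path in which the bonds change. How far has the bond order moved there? The two forming and breaking bonds have made 43% of their change in bond order at the transition state, on average: by that measure (under 40% early, over 60% late) it is central; where it lies on the way, in per cent of the stretch, is another measure.

And how high is the climb to it, as you asked? The path carries a barrier of 10.5 kcal/mol in electronic energy above the minimum at the reactant end of the path at B3LYP-D3(BJ)/def2-SVP in the gas phase. Beside it stands a barrier of 13.8 kcal/mol in electronic energy above the minimum at the reactant end of the path at ωB97M-V/def2-TZVP//B3LYP-D3(BJ)/def2-SVP in the gas phase.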